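`CN=[C:1]=[N:5]C.N#Cc1cccc([C:7](=[O:3])[OH:2])c1>>C/N=[C:1](/[NH:5]C)[O:3][C:7](c1cccc(C#N)c1)=[O:2]`

`CN=[C:1]=[N:5]C.COc1ccccc1[C:7](=[O:3])[OH:2]>>C/N=[C:1](/[NH:5]C)[O:3][C:7](c1ccccc1OC)=[O:2]`

The pair shown is made of two reactions of a single class: each time, from left to right as drawn, an addition of a carboxylic acid to a carbodiimide over a ring of six, giving the O-acylisourea.

Same in the 3-cyanophenyl member and the 2-methoxyphenyl member: the carbodiimide on the left-hand side, with a methyl group on each nitrogen, C1 as its central carbon and N5 as one of its nitrogens. Beside it, as a separate molecule, stands the carboxylic acid: C7 carries O3 through a double bond and O2 through a single bond, and H2 sits on O2. The right-hand side is one molecule, the O-acylisourea, in which O3 links C1 to C7.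

Two bonds form: N5-H2 and C1-O3. One breaks: O2-H2. As drawn, N5-C1 drops to a single bond, O3-C7 drops to a single bond, and C7-O2 rises to a double bond.

The one change between the members is the aryl group on C7: 3-cyanophenyl in one, 2-methoxyphenyl in the other. On both sides this group is bound directly to C7, an atom whose bonds change. On the left it stands in the acid, a separate molecule from C1 and N5; on the right, O3 lies between C7 and C1. The ring carbon bound to C7 has no changing bond. In the 3-cyanophenyl member the cyano group stands one ring carbon beyond its neighbour, with a single ring carbon in between. In the 2-methoxyphenyl member the methoxy group stands on the ring carbon right next to it. These positions are the same on both sides.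

Two reaction energies within 1.0 kcal/mol of each other are too close to call; otherwise the more negative one is named as the lower; reactants and products keep the structures optimised at B3LYP-D3(BJ)/def2-SVP, at whichever level their energy is computed; what is compared throughout is the electronic reaction energy in the gas phase; one definition serves both members: right-hand side less left-hand side, taken between the separate, relaxed molecules of the two sides.

The 3-cyanophenyl member's reaction energy at B3LYP-D3(BJ)/def2-SVP amounts to -20.7 kcal/mol, the 2-methoxyphenyl member's to -22.1 kcal/mol, so that the 2-methoxyphenyl member lies 1.4 kcal/mol lower.

The 3-cyanophenyl member has a reaction energy of -14.6 kcal/mol at B3LYP-D3(BJ)/def2-TZVP, the 2-methoxyphenyl member one of -15.5 kcal/mol; neither is named as the lower, since 0.9 kcal/mol is too close to call.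

The difference, the 2-methoxyphenyl member's reaction energy less the 3-cyanophenyl member's, is itself a reaction energy: that of a formal exchange, the 2-methoxyphenyl member's reaction run forwards and the 3-cyanophenyl member's run backwards.

As the level changes, the 3-cyanophenyl member's reaction energy shifts by +6.1 kcal/mol, the 2-methoxyphenyl member's by +6.6 kcal/mol: the difference goes from -1.4 kcal/mol to -0.9 kcal/mol, a change of 0.5 kcal/mol.

From 38 reactions of this class 38 pairs were formed and counted: one reaction energy shifts by 6.3 kcal/mol and a pair's difference by 0.2 kcal/mol (median sizes); in eight pairs out of ten the difference changes by 0.5 kcal/mol at most; a lower member can be named at B3LYP-D3(BJ)/def2-SVP in 11 pairs: at B3LYP-D3(BJ)/def2-TZVP the same member is lower in 8, the other in none, and the call is too close in 3; the pairs counted for the class include this pair.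

In the case of one more pair from this class, carry the difference at B3LYP-D3(BJ)/def2-SVP over unchanged; eight times out of ten the difference at B3LYP-D3(BJ)/def2-TZVP lies within 0.5 kcal/mol of that; in 8 of the 11 ranked pairs the lower member stays the same; one reaction energy alone shifts by 6.3 kcal/mol in the median, at least double the 0.2 kcal/mol of a difference; the 0.5 kcal/mol reflects how the differences scatter, not how accurate either level is.

Carried over unchanged, this pair's difference would be off by 0.5 kcal/mol, within the 0.5 kcal/mol allowed; the 2-methoxyphenyl member lies lower at B3LYP-D3(BJ)/def2-SVP, while at B3LYP-D3(BJ)/def2-TZVP no lower member can be named.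

How often such an estimate holds was counted on some computed cases of the class; for further cases it may hold less often.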